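Put this step on the board and keep it in front of you: `CC[N+:9]([B-:8](C)(C)[CH2:2][CH:7]=[CH2:5])=[CH2:1]>>CC[N:9]([B:8](C)C)[CH2:1][CH2:5][CH:7]=[CH2:2]`. The forecaster thought at once of the formal charges, and it reasoned that their loss would carry the step strongly downhill.

The step drawn here, read from left to right, is a transfer of the allyl group from boron to the imine carbon within the adduct of an allylborane with an imine, over a ring of six, giving an aminoborane.

What can you read straight off the drawing? B8 has a formal negative charge, and it carries two methyl groups, the allyl group through C2, and N9. N9 has a formal positive charge, an ethyl group and a double bond to C1. Now count round the ring: C1, N9, B8, C2, C7, C5, and you are back at C1. In the drawing, C2-B8 breaks and a new bond C5-C1 forms. Around the ring, C5-C7 drops to a single bond, C7-C2 rises to a double bond, and N9-C1 drops to a single bond.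

Where did the forecaster go from there? The forecaster assumed that the bond from boron to C2 would be long and weak. The forecaster reasoned that an allyl group would be an excellent migrating group. C1 should be a strongly electron-poor acceptor within close reach. A strongly exothermic rearrangement inside one molecule should have a low barrier and an early transition state. C2-B8 should be only moderately stretched at that point, and C5-C1 should still be a long contact.

Now you turn to the calculation. What does it locate between the two ends? It locates a saddle point with a single imaginary frequency of 342i cm-1. Is there any stop along the way? The path has a single stage. At the saddle point the six atoms of the ring in which the bonds form and break lie roughly as in the chair form of cyclohexane.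

Begin with the bond that breaks. The optimised structures have a C2-B8 distance of 1.69 Å at the reactant end of the path and a C2-B8 distance of 1.87 Å at the transition state. The forecast of 1.95 Å for C2-B8 came out 0.08 Å too long, which counts as a hit.

Next, take the bond that forms. The optimised structures have a C5-C1 distance of 1.54 Å at the product end of the path and a C5-C1 distance of 2.17 Å at the transition state. The forecast of 2.35 Å for C5-C1 came out 0.18 Å too long.

How far have the bonds come? You need a yardstick for that question: the charges are IAO charges and the bond orders are of Wiberg's kind, in the IAO basis, at B3LYP-D3(BJ)/def2-SVP. The two bonds that carry the step stand at a bond order of 0.39 for C5-C1 at the transition state and a bond order of 0.59 for C2-B8. Along the allyl part, the saddle point has a bond order of 1.31 for C7-C2 and a bond order of 1.52 for C5-C7. Toward nitrogen, it has a bond order of 1.47 for N9-C1 and a bond order of 0.92 for B8-N9. Put those on a scale from one end of the path to the other: C5-C1 has made 35% of its change in bond order, and C2-B8 has made 28% of its change in bond order. The two forming and breaking bonds have made 32% of their change in bond order on average. The blind forecast that the transition state would be early holds: the saddle point is early.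

What moves as the molecule crosses the saddle? Of the stretching of the two forming and breaking bonds in the imaginary mode, C5-C1 makes up 70%. Of the stretching of the two forming and breaking bonds in the imaginary mode, C2-B8 makes up 30%.

That leaves the energies, and you need their convention stated plainly. The level is ωB97M-V/def2-TZVP//B3LYP-D3(BJ)/def2-SVP in the gas phase and the energies are given in electronic energy, unless something else is named; a barrier is counted from the minimum at the reactant end of the path. The step as a whole comes with a reaction energy in electronic energy between the minima at the two ends of the path at ωB97M-V/def2-TZVP//B3LYP-D3(BJ)/def2-SVP in the gas phase that comes to -27.0 kcal/mol.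

What does a surrounding medium do to the barrier? Take acetonitrile. Going from the gas phase to the SMD (solvation model based on density) continuum model of acetonitrile at B3LYP-D3(BJ)/def2-SVP, in electronic energy, raises the barrier, counted from the minimum at the reactant end of the path, by 1.7 kcal/mol. Now take toluene. Going from the gas phase to the SMD (solvation model based on density) continuum model of toluene at B3LYP-D3(BJ)/def2-SVP, in electronic energy, moves the barrier, counted from the minimum at the reactant end of the path, by 0.8 kcal/mol, which counts as about the same.

And how high is the barrier in the gas phase, level by level? The barrier in electronic energy above the minimum at the reactant end of the path in the gas phase, always with the saddle point and the minima on both sides as optimised at B3LYP-D3(BJ)/def2-SVP, comes to 3.7 kcal/mol at B3LYP-D3(BJ)/def2-SVP, 5.6 kcal/mol at M06-2X/6-311+G(d,p), 4.3 kcal/mol at M06-2X/6-31G(d), 6.6 kcal/mol at ωB97X-D/def2-TZVP and 6.7 kcal/mol at ωB97M-V/def2-TZVP. The blind forecast of 11.0 kcal/mol for the barrier in electronic energy above the minimum at the reactant end of the path at ωB97M-V/def2-TZVP//B3LYP-D3(BJ)/def2-SVP in the gas phase came out 4.3 kcal/mol too high.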